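I look at what the forecaster looked at: `C1[C@H](c2c[n:3]cc(Cl)c2)CCN1C(CCC(F)(F)F)=O.Fc1ccc([CH2:1][Br:8])cc1>>C1[C@H](CN(C1)C(CCC(F)(F)F)=O)c1c[n+:3]([CH2:1]c2ccc(cc2)F)cc(c1)Cl.[Br-:8]`. The forecaster thought at once of two neutral partners giving a cation and an anion.

As drawn, the step is a substitution of halide by a pyridine-type ring nitrogen.

I fix the atoms before anything else. N3 is the ring nitrogen of the substrate. C1 is the methylene carbon that carries Br8 in the fluorobenzyl bromide. N3-C1 forms and C1-Br8 breaks. In the product N3 bears a positive charge and bromide is an anion. The ring around N3 also bears a chlorine and a saturated nitrogen ring. That saturated ring's nitrogen carries an acyl chain ending in a trifluoromethyl group. The other partner has a fluorine on its ring, para to the carbon C1. None of these groups holds a bond that changes.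

Now the forecaster's line of thought. The forecaster reasoned that the cost of separating charge would dominate the barrier. It thought the chlorine would weaken N3 as a nucleophile and raise the barrier slightly. It reasoned that the ring next to C1 would conjugate with the flattening carbon and lower the barrier. It assumed the bound partners would lose some of their contacts at the saddle point. The forecaster pictured a late transition state with both partial bonds long. It expected C1-Br8 to be stretched well beyond its normal length. It expected N3-C1 to be well developed but longer than the final bond. The forecaster concluded with one barrier and one length for each changing bond.

I turn to the calculation now.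

The origin of the energies and coordinates is OrbMol v2, which is a neural network potential. The zero is the two partners' complex, with gas-phase free energy (298 K, 1 atm, low modes treated after Grimme), unless said otherwise.

The height comes first. How much does this step cost? The calculation gives a 36.5 kcal/mol barrier. The blind forecast of 24.0 kcal/mol for the barrier ended up 12.5 kcal/mol too low. The barrier belongs to a single starting conformer.

I commit to that figure and go on to the geometry. GFN2-xTB gave charges and Wiberg bond orders.

What about N3-C1, the new bond? The product picture has N3-C1 of length 1.49 Å at the path's end. The saddle point shows an N3-C1 bond order of 0.40 in the transition state and N3-C1 measuring 1.90 Å at the saddle. The forecast of 2.05 Å for N3-C1 lay 0.15 Å too long.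

Now C1-Br8, the bond that breaks. The reactant picture has C1-Br8 of length 1.96 Å at the path's start. At the saddle point I find a C1-Br8 bond order of 0.41 at the saddle point and C1-Br8 measuring 2.61 Å in the transition state. The forecast of 2.55 Å for C1-Br8 proved 0.06 Å too short. The potential was built to copy ωB97M-V with def2-TZVPD.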